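In `N[C:4](O)=[CH2:9].C=C[NH:7][CH3:6]>>C=C[N:7]=[CH2:6].N[CH:4](O)[CH3:9]`, C4 carries an amino group and a hydroxyl group and is double-bonded to the methylene carbon C9, while N7 carries a vinyl group, the hydrogen H7 and the methyl carbon C6. The steps of one class all share one pattern of changing bonds between the same elements; in this step two carbon-hydrogen bonds form, a carbon-hydrogen bond breaks, a hydrogen-nitrogen bond breaks, a carbon-nitrogen single bond becomes a double bond and a carbon-carbon double bond becomes a single bond; the members are steps that start from two molecules, taken from a public data set and computed anew. For the class it counts which bonds change and which of them share an atom, nothing else in the molecules; no member has more than 10 non-hydrogen atoms.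

What are the two molecules? The alkene `C=C(N)O` has both of its heteroatom groups on one carbon and two hydrogens on the other. The secondary amine `C=CNC` has a vinyl group and a methyl group on its nitrogen.

Which hydrogens change places, and where do they land? Two hydrogens pass from the amine to the alkene. H7 leaves N7 for C4: H7-N7 breaks and C4-H7 forms. H6 leaves the methyl carbon C6 for C9: H6-C6 breaks and C9-H6 forms.

What happens between the heavy atoms? C4-C9 drops to a single bond and C6-N7 rises to a double bond.

Which atoms make up the saddle point's ring? C4, C9, H6, C6, N7 and H7 form a ring of six atoms at the saddle point.

What do the reacting atoms bear in the products? In `C=C[N:7]=[CH2:6]`, N7 bears no hydrogen and C6 is a methylene end. In `[CH3:9][CH:4](N)O`, C4 bears the former H7 and C9 is a methyl carbon.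

The geometries come from B3LYP-D3(BJ)/def2-SVP; the barriers, electronic energies in the gas phase, count from the separated molecules. From M06-2X/def2-TZVP to ωB97M-V/def2-TZVP this step's barrier goes from 61.4 kcal/mol to 62.5 kcal/mol: by +1.1 kcal/mol. The 62 steps of its class computed alike show +0.6 kcal/mol in the median for that change, eight of ten between -0.1 kcal/mol and +1.1 kcal/mol: this step lies at the upper edge of that span. The class's median move, +0.6 kcal/mol, is smaller than the allowance, so it is the allowance that counts; what carries over to a next step computed alike is the barrier at M06-2X/def2-TZVP plus the class's median, with an allowance of 0.7 kcal/mol, as an estimate of the barrier at ωB97M-V/def2-TZVP: it held in eight of ten or more of these steps. If nothing is added, this step's barrier at M06-2X/def2-TZVP is 1.1 kcal/mol off the one at ωB97M-V/def2-TZVP; with the median added the sum reads 62.0 kcal/mol and misses by 0.5 kcal/mol: within the allowance. This step is one of the 62 steps counted.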